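How far along its path does the saddle point of this step lie, and does that go with the other steps of its kind?

Let us start at the reactant end of the path, where no bond has yet started to change, and read what is drawn: `c1csc([C:5]#[CH:3])c1.Cl[B:6](Cl)[Cl:8]>>Cl[B:6](Cl)/[C:5](c1cccs1)=[CH:3]\[Cl:8]`. As drawn, from left to right, this step is a haloboration of an alkyne, boron and the halogen adding to one side over four centres.

Now take the two molecules one at a time. The alkyne `[CH:3]#[C:5]c1cccs1` carries a thiophene ring. That ring has five atoms, four carbons and one sulfur. The triple bond of the alkyne runs between C5 and C3. C3 is the terminal carbon and carries one hydrogen. C5 carries the thiophene ring, joined through the ring carbon that stands next to the sulfur atom. The other three ring carbons each carry a hydrogen, and the ring has no further substituent. The second molecule, `Cl[B:6](Cl)[Cl:8]`, is boron trichloride. B6 carries three chlorine atoms, all alike as drawn, and Cl8 is simply the one that the labels pick out.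

Next, compare the two ends of the arrow, atom by atom. C5-B6 is a new bond, and it joins boron to the carbon that carries the ring. C3-Cl8 is a new bond too, and it puts chlorine on the carbon that carries the hydrogen. B6-Cl8 breaks, and that chlorine is lost from boron. Two bonds form, then, and one breaks, and the four atoms C5, C3, B6 and Cl8 are the reacting set.

Now read the product, `[Cl:8]/[CH:3]=[C:5](\[B:6](Cl)Cl)c1cccs1`. C5 is bonded to the thiophene ring, to B6 and, by a double bond, to C3. C3 is bonded to Cl8 and to its hydrogen. B6 is bonded to C5 and keeps two chlorine atoms. C5-C3 is drawn as a triple bond on the left of the arrow and as a double bond on the right. The thiophene ring is drawn alike on both sides, and none of its atoms bears a label.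

At B3LYP-D3(BJ)/def2-SVP in the gas phase: electronic energies, counted from the complex of the two partners; a bond's progress is the share made of its change in Wiberg bond order between the path's two ends. The barrier comes to 21.9 kcal/mol, the reaction energy to -12.2 kcal/mol. The saddle point in numbers: C5-B6 1.74 Å (bond order 0.61), C3-Cl8 2.43 Å (bond order 0.25) and B6-Cl8 1.92 Å (bond order 0.82). There the three forming and breaking bonds have come 40% of their way on the mean; in its class, 35 steps computed alike, the median is 41% and eight of ten lie between 36% and 46%: this step lies inside that span. Up to a reaction energy of -12.2 kcal/mol, their median, these steps make up the more downhill half, with saddle points at a median of 40%; the other half at 43%: in this class the bonds have come less far at the saddle points of the more downhill steps; this step is of the more downhill half. Three classes computed alike, in the order of their median reaction energies, each with that median and with the median of how far the bonds have come at its saddle points: a 1,3-dipolar cycloaddition of a nitrile imine to an imine, 42 steps: -52.4 kcal/mol, 21%; this step's class, 35 steps: -12.2 kcal/mol, 41%; a loss of dihydrogen from a cyclohexa-1,4-diene to an arene, 113 steps: -2.4 kcal/mol, 48%. In this step's class the bonds have come within 5 points of the class's median in eight of ten or more of the steps: so much to allow for on a next step of the class; less far the more downhill that next step is.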